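Take the bonds that have to be made and broken, and read them off the labels in `C[C@@:9]1(c2ccco2)[CH:3]=[CH:8][C:7]1=O>>C/[C:9](c1ccco1)=[CH:3]/[CH:8]=[C:7]=O`. As drawn, from left to right, this step is an electrocyclic ring opening of a cyclobutenone to a vinylketene.

Which bond is gone on the product side? C7-C9 breaks: it is the ring bond between the carbonyl carbon C7 and C9. Does a new pair of atoms join? No, every bonded pair in the product is already bonded in the reactant. What you get are new double bonds: C3-C9 rises to a double bond and C7-C8 rises to a double bond, while C8-C3 drops to a single bond.

And what are the two molecules? The reactant is a cyclobutenone, a four-membered ring holding one ketone group and one carbon-carbon double bond. The product is an open chain running C9, C3, C8, C7, and C7 ends it as a ketene unit, doubly bonded to both C8 and its oxygen.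

What sits at these atoms? C9 carries a methyl group and a furan ring, attached through the furan carbon next to the furan oxygen. C3 and C8 carry one hydrogen each. C9 is a stereocentre in the reactant, with four different partners. In the product, the C3-C9 double bond is drawn with the methyl group trans to C8.

Reaction energies are differences between the minima at the two ends of the path; the geometries come from B3LYP-D3(BJ)/def2-SVP and stay the same at both levels; the comparison is of electronic energies in the gas phase. This step's reaction energy reads -12.0 kcal/mol at B3LYP-D3(BJ)/def2-SVP and -5.6 kcal/mol at ωB97M-V/def2-TZVP, a shift of +6.4 kcal/mol. In this class, with 127 steps counted, the median shift is +3.3 kcal/mol and eight of ten fall between +1.9 kcal/mol and +5.0 kcal/mol; this step is among those counted and lies over that span. For a further step in this class, the reaction energy at ωB97M-V/def2-TZVP is estimated as the one at B3LYP-D3(BJ)/def2-SVP plus 3.3 kcal/mol; the margin is 1.7 kcal/mol, that span's farthest reach from its median; the margin tells how well the one level can stand in for the other in this class, not how accurate either is. This step by the rule: -12.0 kcal/mol plus 3.3 kcal/mol comes to -8.7 kcal/mol, against -5.6 kcal/mol at ωB97M-V/def2-TZVP; 3.1 kcal/mol apart, outside the margin.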